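What separates two cycloadditions that make the very same bonds from the very same molecules and differ only in how the new stereocentres come out?

Let us draw it. On the left of the board we have the bromofuran `Br[c:6]1o[cH:3][cH:1][cH:5]1`, a five-membered ring with bromine on C6 and oxygen between C6 and C3. Beside it we have the dinitrile `N#C/[CH:9]=[CH:2]/C#N`, with one cyano group on C9, one on C2, and the two on opposite sides of the double bond. We join the ends of the ring's four-carbon chain to the two alkene carbons. C6-C9 forms and C3-C2 forms. Inside the old ring, C5-C1 rises to a double bond while C6-C5 and C3-C1 drop to single bonds, and in the alkene C9-C2 drops to a single bond. The oxygen ends up as a bridge between C6 and C3. Path 1 gives `N#C[C@H:2]1[C@@H:3]2[CH:1]=[CH:5][C@@:6](Br)(O2)[C@@H:9]1C#N`, and path 2 gives `N#C[C@@H:2]1[C@@H:9](C#N)[C@:6]2(Br)[CH:5]=[CH:1][C@H:3]1O2`. The stereocentres of each product are C6, C3, C9 and C2, and the two drawings differ in the configuration written at C6 and C3. In both paths the reacting atoms form a ring of six atoms at the transition state.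

We note one thing about the drawing. The two ends of the four-carbon chain are unlike: C6 carries bromine, C3 carries hydrogen. The alkene, by contrast, has a cyano group at either end. That leaves us with several open questions. How far have the two new bonds come at each saddle point? Do they advance evenly? How high is each barrier, and how far apart are the two?

We begin with the bonds, and for that we need a yardstick: bond orders are Wiberg bond orders in the IAO basis, at B3LYP-D3(BJ)/def2-SVP. As for where the saddle points lie along the way, the transition state is central in both paths. Setting the two paths side by side bond for bond, we find that the two paths are about the same in the mean share of their change in bond order that the two forming bonds have made, the share of its change in bond order that C6-C9 has made and the share of its change in bond order that C3-C2 has made, all at the transition state. For the pair of new bonds, at the transition state of path 1, C3-C2 and C6-C9 are about equally far along. There is also a single index for how evenly all six changing bonds move, and for it the synchronicity at the transition state of path 2, 0.90, is smaller than that at the transition state of path 1, 0.97.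

Now the energies, and we fix the convention as we start to write them: barriers are counted from the separated molecules; unless something else is named they are given in electronic energy, in the gas phase, at ωB97M-V/def2-TZVP//B3LYP-D3(BJ)/def2-SVP. What does the product side look like? In the calculation, the reaction energy in electronic energy between the separate, relaxed molecules of the two sides at ωB97M-V/def2-TZVP//B3LYP-D3(BJ)/def2-SVP in the gas phase on path 1, -16.1 kcal/mol, and that on path 2, -15.4 kcal/mol, are about the same. Next we ask for the barriers at the level of the geometries themselves, where the barrier in electronic energy above the separated molecules at B3LYP-D3(BJ)/def2-SVP in the gas phase on path 1, 13.6 kcal/mol, and that on path 2, 14.2 kcal/mol, are about the same. Then we turn to the gap between the two barriers, and the computed result is that the barrier in electronic energy above the separated molecules at ωB97M-V/def2-TZVP//B3LYP-D3(BJ)/def2-SVP in the gas phase of path 2 and that of path 1 lie 0.9 kcal/mol apart, which counts as about the same. For the verdict on the fork we write at the bottom of the board that path 1 and path 2 lie too close to name a winner.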